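`COc1ccc([C:7]2=[C:8](F)[C:2](=[O:5])[C:3](=[O:9])[O:6]2)cc1>>COc1ccc([C:7]([C:8](F)=[C:2]=[O:5])=[O:6])cc1.[C-:3]#[O+:9]`

`Fc1ccc([C:7]2=[C:8](F)[C:2](=[O:5])[C:3](=[O:9])[O:6]2)cc1>>[O+:9]#[C-:3].Fc1ccc([C:7](=[O:6])[C:8](F)=[C:2]=[O:5])cc1`

The two reactions shown share their class: either one, taken from left to right as drawn, is a loss of carbon monoxide from a furan-2,3-dione to an alpha-oxoketene.

One group separates the two structures: the 4-methoxyphenyl member carries a 4-methoxyphenyl group, and the 4-fluorophenyl member carries a 4-fluorophenyl group. The left-hand side of each reaction is a single molecule built on a five-membered ring of four carbon atoms and one oxygen atom. The ring atoms are, in order, O6, C7, C8, C2 and C3; C2 bears the carbonyl oxygen O5, C3 bears the carbonyl oxygen O9, C8 bears a fluorine atom, and C7 and C8 share the double bond of the ring. The right-hand side of each reaction is two molecules: carbon monoxide, made up of C3 and O9, and an open-chain alpha-oxoketene, in which the ketone carbon C7 carries O6 and is joined to C8, and C8 is joined to the ketene carbon C2. The same bonds change in both members. O6-C3 breaks and C3-C2 breaks, which opens the ring and leaves C3 bonded to O9 alone. O6-C7 rises to a double bond, C2-C8 rises to a double bond, and C8-C7 drops to a single bond. C3-O9 is a double bond on the left-hand side and a triple bond on the right-hand side. The changed group is bonded to C7 on both sides, so its aryl ring sits on an atom whose bonds change. The methoxy group of the one member and the ring fluorine of the other stand at the para position of that aryl ring, further off.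

The four numbers rest on the structures optimised in the gas phase; for both members the reaction energy is taken between the separate, relaxed molecules of the two sides, right-hand side less left-hand side; what is compared throughout is the electronic reaction energy at B3LYP-D3(BJ)/def2-SVP; lower means further towards the negative; at 1.0 kcal/mol or less apart, two reaction energies are too close to call.

The 4-methoxyphenyl member has a reaction energy of 32.2 kcal/mol in the gas phase, the 4-fluorophenyl member one of 31.2 kcal/mol: too close to call, the difference being 1.0 kcal/mol.

The reaction energies in a conductor-like polarizable continuum model of acetonitrile are 34.7 kcal/mol (the 4-methoxyphenyl member) and 33.6 kcal/mol (the 4-fluorophenyl member); the 4-fluorophenyl member's reaction energy is the lower of the two, by 1.1 kcal/mol.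

The difference, the 4-fluorophenyl member's reaction energy less the 4-methoxyphenyl member's, is what a formal exchange would cost or give: the 4-fluorophenyl member's reaction forwards together with the 4-methoxyphenyl member's backwards.

The shifts from the gas phase to the conductor-like model of acetonitrile are +2.5 kcal/mol (the 4-methoxyphenyl member) and +2.4 kcal/mol (the 4-fluorophenyl member); the difference reads -1.0 kcal/mol in the gas phase and -1.1 kcal/mol in the conductor-like model of acetonitrile and so changes by 0.1 kcal/mol.

For 387 counted pairs from 281 reactions of the class, 0.4 kcal/mol is the median size of a difference's change, 1.8 kcal/mol that of a reaction energy's shift; in eight pairs out of ten the change is 1.0 kcal/mol or less; of 227 pairs with a lower member in the gas phase, that member is still the lower in the conductor-like model of acetonitrile in 215, the other one in 1, and the call is too close in 11; this pair was itself counted for the class.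

For a pair of the class that was not counted, take the difference as it stands in the gas phase and use that value in the conductor-like model of acetonitrile: eight pairs out of ten stay within 1.0 kcal/mol; the lower member stays the lower in 215 of 227 pairs that can be ranked; single reaction energies are shifted at least twice as much, 1.8 kcal/mol against 0.4 kcal/mol in the median; the 1.0 kcal/mol reflects how the differences scatter, not how accurate the continuum model is.

In this pair the difference changes by 0.1 kcal/mol, within the rule's 1.0 kcal/mol; and a ranking is possible in the conductor-like model of acetonitrile (the 4-fluorophenyl member lower) but not in the gas phase.

How often such an estimate holds was counted on some computed cases of the class; for further cases it may hold less often.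

On the same geometries the more reliable ωB97M-V/def2-TZVP gives gas-phase reaction energies of +24.0 kcal/mol for the 4-methoxyphenyl member and +23.2 kcal/mol for the 4-fluorophenyl member.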